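The two reactions differ in one group. The aldehyde is `CN(C)C(=O)CC=O` in the dimethylcarbamoyl member and `O=CCc1ccncc1` in the 4-pyridyl member, and both members share the bromodiene `C=C/C=C/Br`. With the atoms labelled, the dimethylcarbamoyl reaction reads `Br/[CH:1]=[CH:9]/[CH:5]=[CH2:2].CN(C)C(=O)C[CH:8]=[O:7]>>CN(C)C(=O)C[C@H:8]1[C@H:1](Br)[CH:9]=[CH:5][CH2:2][O:7]1`, and the 4-pyridyl reaction carries the same labels on its reacting atoms. Two bonds form: C1-C8 joins the bromine-bearing end of the diene to the carbonyl carbon, and C2-O7 joins the methylene end of the diene to the carbonyl oxygen. A ring of six atoms closes, made up of O7, C8, C1, C9, C5 and C2. In that ring, C8-O7 drops to a single bond, C1-C9 and C5-C2 drop to single bonds, and C9-C5 rises to a double bond. The varied group belongs to none of these atoms. It hangs on the methylene carbon attached to C8, so one carbon lies between the group and an atom that gains a bond. How high is the barrier with each group, how long are C1-C8 and C2-O7 at each transition state, and where does each reaction end?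

For the energies that follow, unless something else is named, barriers are counted from the separated molecules and given in electronic energy, in the gas phase, at ωB97M-V/def2-TZVP//B3LYP-D3(BJ)/def2-SVP. On the barrier itself, from the dimethylcarbamoyl member to the 4-pyridyl member the barrier in electronic energy above the separated molecules at ωB97M-V/def2-TZVP//B3LYP-D3(BJ)/def2-SVP in the gas phase goes up by 1.1 kcal/mol, from 22.2 kcal/mol to 23.3 kcal/mol.

Both transition states are exo, and in each the reacting atoms form a ring of six atoms. For the description of these structures, by bond order is meant the Wiberg bond order in the IAO basis, by charge the IAO charge, at B3LYP-D3(BJ)/def2-SVP. The group stands one carbon away from C8. The next bond to ask about is C1-C8, and then C2-O7, along with the charges on the four atoms that these two bonds join. In the optimised structures, the two members are about the same in the C1-C8 distance, the C2-O7 distance, the charge on C1, the charge on C2, the charge on C8 and the charge on O7, all at the transition state. Along the reaction path, the transition state is central in both members.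

The step ends at `CN(C)C(=O)C[C@@H:8]1[O:7][CH2:2][CH:5]=[CH:9][C@H:1]1Br` in the dimethylcarbamoyl member and at `Br[C@@H:1]1[CH:9]=[CH:5][CH2:2][O:7][C@H:8]1Cc1ccncc1` in the 4-pyridyl member, with bromine still on C1 in both. The reaction energy in electronic energy between the separate, relaxed molecules of the two sides at ωB97M-V/def2-TZVP//B3LYP-D3(BJ)/def2-SVP in the gas phase for the dimethylcarbamoyl member, -28.9 kcal/mol, is higher than that for the 4-pyridyl member, -31.7 kcal/mol.

The barriers can also be read with the method used to optimise the geometries: the barrier in electronic energy above the separated molecules at B3LYP-D3(BJ)/def2-SVP in the gas phase for the dimethylcarbamoyl member, 15.6 kcal/mol, is lower than that for the 4-pyridyl member, 17.0 kcal/mol.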